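`C[N:3]1[C:5](=[O:7])[C:2](=O)[C:6](Cl)=[C:9]1c1c(F)c(F)c(F)c(F)c1F>>C/[N:3]=[C:9](\c1c(F)c(F)c(F)c(F)c1F)[C:6](Cl)=[C:2]=O.[C-:5]#[O+:7]`

`C[N:3]1[C:5](=[O:7])[C:2](=O)[C:6](Cl)=[C:9]1c1ccccc1>>C/[N:3]=[C:9](\c1ccccc1)[C:6](Cl)=[C:2]=O.[C-:5]#[O+:7]`

Read from left to right, both reactions drawn here are of one class: each is a loss of carbon monoxide from a pyrrole-2,3-dione to an imidoylketene.

The single change between the two structures is the group on C9: the pentafluorophenyl member carries a benzene ring with fluorine on all five open positions, and the phenyl member carries a plain benzene ring. Everything else is shared. Each starting material is a five-membered ring of N3, C5, C2, C6 and C9. N3 bears a methyl group. C5 and C2 are neighbouring carbonyl carbons, with O7 on C5. C6 bears chlorine and is double-bonded to C9, and C9 closes the ring back to N3.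

Reading across the arrow, two bonds break in both reactions, N3-C5 and C5-C2, and none forms. The ring opens and C5 leaves with O7. N3-C9 rises to a double bond, C6-C9 drops to a single bond, C2-C6 rises to a double bond, and C5-O7 rises to a triple bond. The changed group stays on C9. That carbon neither gains nor loses a neighbour, but it stands directly next to N3, one end of the breaking N3-C5 bond, and two bonds from C5. The products are carbon monoxide, made of C5 and O7, and an open chain: an imine with the methyl group on N3 and the aryl group on C9, joined through C6, which keeps its chlorine, to a ketene ending in C2 and its oxygen.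

Either member's barrier starts from the reactant at its lowest located minimum; gaps of 1.0 kcal/mol or less are left uncalled; the energies at both levels rest on the geometries optimised at B3LYP-D3(BJ)/def2-SVP; electronic energy and the gas phase apply to every barrier here.

At B3LYP-D3(BJ)/def2-SVP the calculation gives 48.2 kcal/mol for the pentafluorophenyl member and 50.8 kcal/mol for the phenyl member: the pentafluorophenyl member has the lower barrier, by 2.6 kcal/mol.

At B3LYP-D3(BJ)/def2-TZVP, the pentafluorophenyl member has a barrier of 43.1 kcal/mol and the phenyl member one of 45.8 kcal/mol: the pentafluorophenyl member has the lower barrier, by 2.7 kcal/mol.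

Going from B3LYP-D3(BJ)/def2-SVP to B3LYP-D3(BJ)/def2-TZVP, the barrier of the pentafluorophenyl member moves by -5.1 kcal/mol, that of the phenyl member by -5.0 kcal/mol; taken as the phenyl member's barrier less the pentafluorophenyl member's, the gap is +2.6 kcal/mol at B3LYP-D3(BJ)/def2-SVP and +2.7 kcal/mol at B3LYP-D3(BJ)/def2-TZVP, a move of 0.1 kcal/mol.

Taking the counted pairs of the class together, 218 pairs of 155 reactions, barriers move by 5.1 kcal/mol in the median, gaps by 0.3 kcal/mol, each taken without its sign; in eight of ten pairs the gap moves by 0.5 kcal/mol at most; where the gap is called at B3LYP-D3(BJ)/def2-SVP, in 152 pairs, the order holds at B3LYP-D3(BJ)/def2-TZVP in 139, turns in none and is too close to call in 13; the count takes in this pair too.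

Turning to a further pair of the class, the gap at B3LYP-D3(BJ)/def2-SVP carries over to B3LYP-D3(BJ)/def2-TZVP as it is, within 0.5 kcal/mol in eight cases of ten; the barriers themselves move at least twice as far: 5.1 kcal/mol in the median against 0.3 kcal/mol; none of these numbers says how accurate either level is.

The gap of this pair moves by 0.1 kcal/mol, which lies within the 0.5 kcal/mol that covers eight cases of ten; the pair's order holds: the pentafluorophenyl member has the lower barrier at B3LYP-D3(BJ)/def2-SVP and at B3LYP-D3(BJ)/def2-TZVP.

How often such an estimate holds was counted on some computed cases of the class; for further cases it may hold less often.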